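Looking at `[H]/[N:2]=[CH:7]\NC.O=[CH:1][CH2:9][NH2:3]>>[NH:3]=[CH2:9].CN[CH:7]([NH2:2])[CH:1]=O`, the forecaster thought of one cyclic group transfer. To name the players, partner A is `[NH2:3][CH2:9][CH:1]=O`, which bears C1, N3, H3 and C9, and partner B is `[H]/[N:2]=[CH:7]\NC`, which bears N2 and C7. In partner A, C9 sits between N3 and the aldehyde carbon C1. In partner B, C7 carries N2 by a double bond and also bears a methylamino group. Reading the two sides of the drawing, the C9-C1 bond breaks and the C1-C7 bond forms. The N3-H3 bond breaks as well, and the H3-N2 bond forms. C9-N3 rises to a double bond and C7-N2 drops to a single bond. Going round the changing bonds, N3, H3, N2, C7, C1 and C9 make a ring of six atoms.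

For the barrier, the forecaster pictured C1 half-bonded to both C9 and C7 at a bent geometry. It reasoned that neither C9 nor C7 carries a strongly polarized group to lower that cost. The amino group on C9 should help by feeding electron density into the forming carbon-nitrogen double bond. The forecaster mistakenly thought that the second nitrogen on C7 should make that carbon electrophilic enough to receive C1, but that nitrogen is a π donor and makes C7 less electrophilic. From these costs and helps the forecaster inferred a figure for the barrier. For H3 the forecaster assumed a transfer between two nitrogens of comparable basicity, which is probably mistaken, since the amidine nitrogen N2 should be markedly more basic than the amine nitrogen N3. On the forecaster's assumption, that transfer should be nearly symmetric, with both bonds to the hydrogen stretched. The forecaster inferred a length for each of the two. The forecaster reasoned that the overall change should be close to thermoneutral because the bonds that break and form are of similar strength. With that balance and with symmetric changes in bond order, the transition state should sit centrally along the path.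

Turning to the calculation, barriers are counted from the complex of the two partners; unless something else is named they are given in electronic energy, in the gas phase, at ωB97M-V/def2-TZVP//B3LYP-D3(BJ)/def2-SVP. On the climb itself, with the saddle point and the minima on both sides kept as optimised at B3LYP-D3(BJ)/def2-SVP, the barrier in electronic energy above the complex of the two partners in the gas phase comes to 68.2 kcal/mol at B3LYP-D3(BJ)/def2-SVP, 75.6 kcal/mol at M06-2X/def2-TZVP and 77.1 kcal/mol at ωB97M-V/def2-TZVP. The blind forecast of 36.0 kcal/mol for the barrier in electronic energy above the complex of the two partners at ωB97M-V/def2-TZVP//B3LYP-D3(BJ)/def2-SVP in the gas phase lies 41.1 kcal/mol under the calculated value.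

Each partner pays to reach its shape at the top, and the electronic distortion energy of partner B at B3LYP-D3(BJ)/def2-SVP in the gas phase, 30.7 kcal/mol, is smaller than that of partner A, 61.8 kcal/mol. Against that stands an electronic interaction energy of -32.8 kcal/mol between the two distorted partners at the transition state at B3LYP-D3(BJ)/def2-SVP in the gas phase. On the frontier orbitals, the gap from the HOMO of partner A to the LUMO of partner B at B3LYP-D3(BJ)/def2-SVP, 7.7 eV, is larger than the gap from the HOMO of partner B to the LUMO of partner A at B3LYP-D3(BJ)/def2-SVP, 5.3 eV.

The path runs in one stage, through a saddle point with a single imaginary frequency of 958i cm-1. Looking at what moves in it, H3-N2 makes up 57% of the stretching of the four forming and breaking bonds in the imaginary mode, and N3-H3 makes up 32% of the stretching of the four forming and breaking bonds in the imaginary mode. On the carbon side of the ring, C1-C7 makes up 5% of the stretching of the four forming and breaking bonds in the imaginary mode, and C9-C1 makes up 5% of the stretching of the four forming and breaking bonds in the imaginary mode.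

Now the hydrogen in the optimised structures. Its old bond goes from N3-H3 at 1.02 Å at the reactant end of the path to N3-H3 at 1.15 Å at the transition state. The forecast of 1.22 Å for N3-H3 is 0.07 Å longer than the calculated value and counts as a hit. Its new bond to N2 shows H3-N2 at 1.44 Å. The forecast of 1.30 Å for H3-N2 is 0.14 Å shorter than the calculated value.

The carbon that moves comes next. Its old bond goes from C9-C1 at 1.52 Å at the reactant end of the path to C9-C1 at 2.03 Å at the transition state. Its new bond to C7 shows C1-C7 at 1.77 Å and ends at C1-C7 at 1.53 Å at the product end of the path.

The last question is where the top of the climb sits between the two ends, and here bond orders are Wiberg bond orders in the IAO basis, at B3LYP-D3(BJ)/def2-SVP. C1-C7 stands at 65% of its change in bond order at the transition state, and C9-C1 stands at 60% of its change in bond order. For the hydrogen, H3-N2 stands at 33% of its change in bond order, and N3-H3 stands at 34% of its change in bond order. The two remaining bonds of the ring show a C9-N3 bond order of 1.44 and a C7-N2 bond order of 1.31. On average the four forming and breaking bonds stand at 48% of their change in bond order. The blind forecast that the transition state would be central holds: this is a central transition state.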